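Can you take me along the path of this reaction, from the two starting molecules to the ring?

Gladly. We begin at the reactant end of the path, with the two molecules as drawn, and read the step from left to right: `C/[N+:1]([CH2-:6])=[CH:4]/c1ccc([N+](=O)[O-])cc1.FC(F)(F)[C:5]#[CH:2]>>C[N:1]1[CH2:6][C:5](C(F)(F)F)=[CH:2][C@H:4]1c1ccc([N+](=O)[O-])cc1`.

The step drawn here, read from left to right, is a 1,3-dipolar cycloaddition of an azomethine ylide to an alkyne.

Take the left-hand molecule, the ylide, and go through it atom by atom. N1 carries a methyl group and a formal positive charge. It is joined to C6, a methylene end with a formal negative charge, and to C4, a carbon with one hydrogen and the nitrophenyl ring. The other molecule is an alkyne: C5 bears the trifluoromethyl group, C2 bears a hydrogen, and C2-C5 is drawn as a triple bond.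

Now compare the right-hand side. The molecule there holds a five-membered ring with one nitrogen in it, and that ring carries no formal charges. Walk around the ring and you meet N1, C6, C5, C2 and C4. Two bonds form to make it, C4-C2 and C6-C5, and C2-C5 is drawn there as a double bond, while N1-C4 drops from a double to a single bond. C4 is drawn as a stereocentre on the right, with the nitrophenyl ring still on it.

Two conventions now, for everything that comes. Barriers are counted from the complex of the two partners; unless something else is named they are given in electronic energy, in the gas phase, at B3LYP-D3(BJ)/def2-SVP. Bond orders are Wiberg bond orders in the IAO basis.

The atoms to watch are the two pairs that must end up bonded: C4 with C2, and C6 with C5. In the calculation, at 1% of the stretch of the path in which the bonds change the electronic energy at B3LYP-D3(BJ)/def2-SVP in the gas phase is 1.6 kcal/mol above the complex of the two partners, with C4-C2 at 2.78 Å (bond order 0.07), C6-C5 at 2.78 Å (0.07).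

Where does the transition state lie? The transition state comes at 26% of the stretch of the path in which the bonds change.

And how high does it stand? The climb comes out as a 3.1 kcal/mol barrier in electronic energy above the complex of the two partners at B3LYP-D3(BJ)/def2-SVP in the gas phase, beside a 2.7 kcal/mol barrier in electronic energy above the complex of the two partners at ωB97M-V/def2-TZVP//B3LYP-D3(BJ)/def2-SVP in the gas phase.

Is that transition state early or late? Judged by how far the bond changes have come at the transition state, 17% on average (under 40% early, over 60% late), the transition state is early; the per cent of the stretch says where it lies on the way, which is another measure.

Along the path the bonds change in one stage.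

Now we return to C4, C2, C6 and C5 on the other side of the transition state. The calculation has it that at 97% of the stretch of the path in which the bonds change the electronic energy at B3LYP-D3(BJ)/def2-SVP in the gas phase is 55.9 kcal/mol below the complex of the two partners, with C4-C2 at 1.63 Å (bond order 0.93), C6-C5 at 1.55 Å (0.96). The point at 97% of that stretch is not the path's end: its energy stands 21.2 kcal/mol above the minimum at the product end of the path. The step has a reaction energy in electronic energy between the minima at the two ends of the path at B3LYP-D3(BJ)/def2-SVP in the gas phase that comes to -77.1 kcal/mol.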